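`C/[N+:1]([CH2-:5])=[CH:7]\C#N.FC(F)(F)[CH:9]=[CH2:6]`

What happens to this cycloaddition when the methyl group on C9 of the alkene is swapped for a trifluoromethyl group?

Let us start with the drawing, `C/[N+:1]([CH2-:5])=[CH:7]\C#N.FC(F)(F)[CH:9]=[CH2:6]>>C[N:1]1[CH2:5][C@@H:9](C(F)(F)F)[CH2:6][C@@H:7]1C#N`. In the dipole `[CH2-:5]/[N+:1](C)=[CH:7]/C#N`, N1 carries a methyl group, C7 carries the cyano group and C5 is a bare methylene end. In the alkene `[CH2:6]=[CH:9]C(F)(F)F`, C6 is the bare methylene end and C9 carries the trifluoromethyl group. The other member uses `[CH2:6]=[CH:9]C`, with a methyl group on C9. C5-C9 forms and C7-C6 forms in the same step. The changed group stands directly on an atom that gains a bond.

A forecast made from the structures alone would run like this. The forecaster reasoned that the trifluoromethyl group would lower the unoccupied orbital of the alkene and improve its interaction with the occupied orbital of the ylide. It thought the methyl group would push electron density into the double bond of the other alkene. The forecaster expected the trifluoromethyl member to have the lower barrier. The forecaster reasoned that the cyano group would temper the nucleophilicity of the ylide and limit the gap.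

The level is ωB97M-V/def2-TZVP//B3LYP-D3(BJ)/def2-SVP in the gas phase and the energies are given in electronic energy, unless something else is named; a barrier is counted from the separated molecules. The blind forecast that the trifluoromethyl member would have the lower barrier holds: the barrier in electronic energy above the separated molecules at ωB97M-V/def2-TZVP//B3LYP-D3(BJ)/def2-SVP in the gas phase for the methyl member, 3.2 kcal/mol, is higher than that for the trifluoromethyl member, -2.4 kcal/mol. Between the two members, the barrier in electronic energy above the separated molecules at ωB97M-V/def2-TZVP//B3LYP-D3(BJ)/def2-SVP in the gas phase of the trifluoromethyl member lies 5.6 kcal/mol below that of the methyl member. As to the size of that gap, the blind forecast of 3.0 kcal/mol for the gap by which the trifluoromethyl member would lie below the other, both barriers taken in electronic energy above the separated molecules at ωB97M-V/def2-TZVP//B3LYP-D3(BJ)/def2-SVP in the gas phase, came out 2.6 kcal/mol too small.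

Now look at the two transition states, both of exo shape. For what follows, bond orders are Wiberg bond orders in the IAO basis, at B3LYP-D3(BJ)/def2-SVP. The bond to ask about next is C5-C9, at the carbon that carries the changed group. The share of its change in bond order that C5-C9 has made at the transition state of the trifluoromethyl member, 20%, is smaller than that at the transition state of the methyl member, 28%. Turning to C7-C6, at the other end of the alkene, the two members are about the same in the share of its change in bond order that C7-C6 has made and the synchronicity, all at the transition state. Within each member, C5-C9 and C7-C6 are about equally far along at the transition state of the methyl member, and C7-C6 and C5-C9 are about equally far along at the transition state of the trifluoromethyl member. For the pair of forming bonds, on average the two forming bonds stand at 26% of their change in bond order at the transition state of the methyl member, and on average the two forming bonds stand at 21% of their change in bond order at the transition state of the trifluoromethyl member. The transition state is early in both members.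

At the end of the step, the reaction energy in electronic energy between the separate, relaxed molecules of the two sides at ωB97M-V/def2-TZVP//B3LYP-D3(BJ)/def2-SVP in the gas phase for the trifluoromethyl member, -68.5 kcal/mol, is lower than that for the methyl member, -64.1 kcal/mol. Look also at the method used for the geometries, where the barrier in electronic energy above the separated molecules at B3LYP-D3(BJ)/def2-SVP in the gas phase for the methyl member, 0.3 kcal/mol, is higher than that for the trifluoromethyl member, -5.5 kcal/mol.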